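`C/[N+:1]([CH2-:9])=[CH:4]\C#N.C[Si](C)(C)[C:3]#[CH:8]>>C[Si](C)(C)[C:3]1=[CH:8][C@@H:4](C#N)[N:1](C)[CH2:9]1`

`C/[N+:1]([CH2-:9])=[CH:4]\C#N.FC(F)(F)[C:3]#[CH:8]>>C[N:1]1[CH2:9][C:3](C(F)(F)F)=[CH:8][C@H:4]1C#N`

Taken from left to right as drawn, the one reaction is a 1,3-dipolar cycloaddition of an azomethine ylide to an alkyne and so is the other.

The single change between the two drawings is the group on C3: the trimethylsilyl member carries a trimethylsilyl group there, the trifluoromethyl member a trifluoromethyl group. On the left-hand side of each reaction stand two separate molecules. One is shared by both members: an azomethine ylide with a positive N1, a negative methylene end C9, and N1 double-bonded to C4, which bears a cyano group. The other is a terminal alkyne, with C3 triple-bonded to C8, the changed group on C3 and a hydrogen on C8. On the right-hand side of each reaction stands one molecule with a five-membered ring. Two bonds form in both members: C4-C8 and C9-C3. No bond is gone outright, but the triple bond between C8 and C3 is drawn as a double bond on the right, the carbon-nitrogen double bond of the ylide is drawn as a single bond in the ring, and the charges on N1 and C9 are gone. The changed group sits directly on C3, an atom whose bonds change, on both sides; on the right, C3 is a ring atom bonded to C9 and C8.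

Neither the kind of energy nor the medium changes: each number is an electronic reaction energy in the gas phase; lower means more negative or less positive, and a lower member is named only where the two differ by more than 1.0 kcal/mol; one definition serves both members: right-hand side less left-hand side, taken between the separate, relaxed molecules of the two sides; the four numbers rest on the structures optimised at B3LYP-D3(BJ)/def2-SVP. For the reaction energy at B3LYP-D3(BJ)/def2-SVP the calculation returns -66.9 kcal/mol for the trimethylsilyl member and -79.6 kcal/mol for the trifluoromethyl member: the trifluoromethyl member is lower in reaction energy by 12.7 kcal/mol. The trimethylsilyl member's reaction energy at ωB97M-V/def2-TZVP amounts to -70.4 kcal/mol, the trifluoromethyl member's to -83.9 kcal/mol: a difference of 13.5 kcal/mol, and the trifluoromethyl member lies lower. On paper, the trifluoromethyl member's reaction forwards and the trimethylsilyl member's backwards add up to an exchange, whose energy is the trifluoromethyl member's reaction energy less the trimethylsilyl member's. The shifts from B3LYP-D3(BJ)/def2-SVP to ωB97M-V/def2-TZVP are -3.5 kcal/mol (the trimethylsilyl member) and -4.3 kcal/mol (the trifluoromethyl member); the difference was -12.7 kcal/mol and becomes -13.5 kcal/mol: a change of 0.8 kcal/mol. For 545 pairs from 374 reactions of the class, one reaction energy shifts by 3.6 kcal/mol and a pair's difference by 0.8 kcal/mol (median sizes); in eight pairs out of ten the difference changes by 1.9 kcal/mol at most; for the 468 pairs that can be ranked at B3LYP-D3(BJ)/def2-SVP, the ranking at ωB97M-V/def2-TZVP is the same in 447, reversed in none and too close to call in 21; this pair was itself counted. For one more pair from the class, the difference at B3LYP-D3(BJ)/def2-SVP is kept as the estimate at ωB97M-V/def2-TZVP, with 1.9 kcal/mol either way covering eight cases out of ten; the lower member stays the lower in 447 of 468 pairs that can be ranked; for a single reaction energy the median shift is 3.6 kcal/mol, two times the difference's 0.8 kcal/mol or more; what is measured is the change of level, not the error of either level. This pair's own difference changes by 0.8 kcal/mol between the two settings, within the rule's 1.9 kcal/mol; and the trifluoromethyl member keeps the lower reaction energy from B3LYP-D3(BJ)/def2-SVP to ωB97M-V/def2-TZVP.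

How often such an estimate holds was counted on some computed cases of the class; for further cases it may hold less often.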